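In `C[CH2:3][OH:8].C/[N:6]=[CH:5]/c1cccc(F)c1>>C[CH:3]=[O:8].C[NH:6][CH2:5]c1cccc(F)c1`, C3 of the alcohol carries a methyl group, a further hydrogen, the hydrogen H3 and the oxygen O8, and O8 carries the hydrogen H8. In the imine, N6 carries a methyl group, and C5, doubly bonded to N6, carries a hydrogen and an aromatic ring with fluorine in the meta position. The step drawn here, read from left to right, is an uncatalysed transfer of two hydrogens from an alcohol to an imine. H3 has to leave C3 and reach C5, and H8 has to leave O8 and reach N6: two bonds form, H3-C5 and H8-N6, and two break, H3-C3 and O8-H8. In the drawn structures, C3-O8 rises to a double bond and C5-N6 drops to a single bond. The saddle point of this step and the minima on both sides were optimised at B3LYP-D3(BJ)/def2-SVP in gas phase, and each further level is a single point on those geometries. How high is the barrier at each level, and how far does the number differ from one level to another? What reaction energy belongs to each level? Unless something else is named, barriers are counted from the separated molecules and given in electronic energy, in the gas phase, at B3LYP-D3(BJ)/def2-SVP. The level of the geometries serves as the reference, and the calculation gives a barrier that comes to 20.4 kcal/mol above the separated molecules, in electronic energy at B3LYP-D3(BJ)/def2-SVP in the gas phase. Between the two sides of the step lies a reaction energy of -2.9 kcal/mol between the separate, relaxed molecules of the two sides, in electronic energy at B3LYP-D3(BJ)/def2-SVP in the gas phase.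

The single points begin with B3LYP/def2-SVP, which shares its basis set with the reference level. What does the step look like there? On those geometries the calculation yields a barrier that comes to 27.3 kcal/mol above the separated molecules, in electronic energy at B3LYP/def2-SVP//B3LYP-D3(BJ)/def2-SVP in the gas phase. For the two sides it has a reaction energy of -1.7 kcal/mol between the separate, relaxed molecules of the two sides, in electronic energy at B3LYP/def2-SVP//B3LYP-D3(BJ)/def2-SVP in the gas phase. With B3LYP-D3(BJ)/def2-SVP as the reference, B3LYP/def2-SVP//B3LYP-D3(BJ)/def2-SVP gives a barrier, counted from the separated molecules, that is 6.9 kcal/mol higher, in electronic energy in the gas phase. A change of basis set leads to B3LYP/6-31G(d). On the same structures there stands a barrier that comes to 29.3 kcal/mol above the separated molecules, in electronic energy at B3LYP/6-31G(d)//B3LYP-D3(BJ)/def2-SVP in the gas phase. The two sides are separated by a reaction energy of -1.7 kcal/mol between the separate, relaxed molecules of the two sides, in electronic energy at B3LYP/6-31G(d)//B3LYP-D3(BJ)/def2-SVP in the gas phase. With B3LYP-D3(BJ)/def2-SVP as the reference, B3LYP/6-31G(d)//B3LYP-D3(BJ)/def2-SVP gives a barrier, counted from the separated molecules, that is 8.9 kcal/mol higher, in electronic energy in the gas phase. The basis set of the reference level returns with ωB97X-D/def2-SVP, now under another functional. For the saddle point, the calculation has a barrier that comes to 24.4 kcal/mol above the separated molecules, in electronic energy at ωB97X-D/def2-SVP//B3LYP-D3(BJ)/def2-SVP in the gas phase. The two sides of the step come with a reaction energy of -5.0 kcal/mol between the separate, relaxed molecules of the two sides, in electronic energy at ωB97X-D/def2-SVP//B3LYP-D3(BJ)/def2-SVP in the gas phase. With B3LYP-D3(BJ)/def2-SVP as the reference, ωB97X-D/def2-SVP//B3LYP-D3(BJ)/def2-SVP gives a barrier, counted from the separated molecules, that is 4.0 kcal/mol higher, in electronic energy in the gas phase. The remaining level, M06-2X/6-311+G(d,p), brings a different functional and a different basis set. What barrier belongs to it? On the same geometries the calculation arrives at a barrier that comes to 30.6 kcal/mol above the separated molecules, in electronic energy at M06-2X/6-311+G(d,p)//B3LYP-D3(BJ)/def2-SVP in the gas phase. For the two sides, there is a reaction energy of -1.8 kcal/mol between the separate, relaxed molecules of the two sides, in electronic energy at M06-2X/6-311+G(d,p)//B3LYP-D3(BJ)/def2-SVP in the gas phase. With B3LYP-D3(BJ)/def2-SVP as the reference, M06-2X/6-311+G(d,p)//B3LYP-D3(BJ)/def2-SVP gives a barrier, counted from the separated molecules, that is 10.2 kcal/mol higher, in electronic energy in the gas phase.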